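`C[SiH2:8][CH2:9]/[CH:4]=[CH:2]/F`

The bonds to watch are Si8-C9, which has to break, and Si8-C2, which has to form, in `C[SiH2:8][CH2:9]/[CH:4]=[CH:2]/F>>C[SiH2:8][C@@H:2](F)[CH:4]=[CH2:9]`. Silicon starts on the methylene carbon C9 and ends on C2, the carbon that carries the fluorine. It keeps its methyl group and its two hydrogens throughout. Along the carbon chain, C9-C4 rises to a double bond and C4-C2 drops to a single bond. C9 ends as the open end of the new alkene, and C2 becomes a carbon with four different groups on it.

As drawn, from left to right, this step is a 1,3-silyl shift of an allylsilane.

Before I plan anything around this compound, I want a number: how high is the barrier? One saddle point can carry several numbers, though. Which kind of energy is being quoted, and from which starting point is it counted? The level is ωB97M-V/def2-TZVP//B3LYP-D3(BJ)/def2-SVP in the gas phase and the energies are given in electronic energy, unless something else is named; a barrier is counted from the reactant at its lowest located minimum.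

On that footing, the step has a barrier in electronic energy above the reactant at its lowest located minimum at ωB97M-V/def2-TZVP//B3LYP-D3(BJ)/def2-SVP in the gas phase that comes to 52.5 kcal/mol. Now bring in the vibrations, beginning with zero-point energy. The climb comes out as a barrier in electronic energy with zero-point energy above the reactant at its lowest located minimum at ωB97M-V/def2-TZVP//B3LYP-D3(BJ)/def2-SVP in the gas phase that comes to 51.1 kcal/mol. At B3LYP-D3(BJ)/def2-SVP in the gas phase, electronic energy with zero-point energy in place of electronic energy lowers the barrier, counted from the reactant at its lowest located minimum, by 1.4 kcal/mol.

Enthalpy is the next kind to try. Here the step has a barrier in enthalpy above the reactant at its lowest located minimum at ωB97M-V/def2-TZVP//B3LYP-D3(BJ)/def2-SVP in the gas phase that comes to 50.7 kcal/mol. At B3LYP-D3(BJ)/def2-SVP in the gas phase, enthalpy in place of electronic energy lowers the barrier, counted from the reactant at its lowest located minimum, by 1.8 kcal/mol.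

What happens with free energy, the kind a synthetic chemist usually wants? The calculation arrives at a barrier in free energy (harmonic, 1 atm) above the reactant at its lowest located minimum at ωB97M-V/def2-TZVP//B3LYP-D3(BJ)/def2-SVP in the gas phase that comes to 52.4 kcal/mol. At B3LYP-D3(BJ)/def2-SVP in the gas phase, free energy (harmonic, 1 atm) in place of electronic energy moves the barrier, counted from the reactant at its lowest located minimum, by 0.1 kcal/mol, which counts as about the same.

The treatment of the low modes is the next thing to change. That treatment brings a barrier in free energy (low modes after Grimme, 1 atm) above the reactant at its lowest located minimum at ωB97M-V/def2-TZVP//B3LYP-D3(BJ)/def2-SVP in the gas phase that comes to 51.9 kcal/mol. At B3LYP-D3(BJ)/def2-SVP in the gas phase, free energy (low modes after Grimme, 1 atm) in place of electronic energy moves the barrier, counted from the reactant at its lowest located minimum, by 0.6 kcal/mol, which counts as about the same.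

One choice remains among the kinds of energy. The standard state names the concentration of each dissolved species, or the pressure of a gas, at which its free energy is counted. With the harmonic treatment, the new standard state brings a barrier in free energy (harmonic, 1 M) above the reactant at its lowest located minimum at ωB97M-V/def2-TZVP//B3LYP-D3(BJ)/def2-SVP in the gas phase that comes to 52.4 kcal/mol. With the Grimme treatment, the step shows a barrier in free energy (low modes after Grimme, 1 M) above the reactant at its lowest located minimum at ωB97M-V/def2-TZVP//B3LYP-D3(BJ)/def2-SVP in the gas phase that comes to 51.9 kcal/mol.

Where does the count begin? The path has a starting point of its own, the minimum at its reactant end. Counted from there, the step has a barrier in electronic energy above the minimum at the reactant end of the path at ωB97M-V/def2-TZVP//B3LYP-D3(BJ)/def2-SVP in the gas phase that comes to 52.0 kcal/mol.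

Where does the step lead? The path has a 5.1 kcal/mol reaction energy in electronic energy between the minima at the two ends of the path at ωB97M-V/def2-TZVP//B3LYP-D3(BJ)/def2-SVP in the gas phase. It also has a 5.8 kcal/mol reaction energy in electronic energy between the minima at the two ends of the path at B3LYP-D3(BJ)/def2-SVP in the gas phase.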